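How high is the barrier of this step, and which of the numbers on offer deserves to be called the barrier?

Start with what the drawing shows: `CCC[CH:5]1[CH2:2][C:9](=O)[CH2:8]1` has a four-membered ring with a carbonyl group in it. C9 carries the carbonyl oxygen. C5 carries the propyl group. C2 and C8 are methylene carbons, and each of them links C5 to C9. The bonds C2-C5 and C8-C9 break. C5-C8 rises to a double bond, and C2-C9 rises to a double bond. What leaves the ring is `C=CCCC` and `C=C=O`.

The step drawn here, read from left to right, is a [2+2] cycloreversion of a cyclobutanone to a ketene and an alkene.

Now think ahead of any calculation, as a forecaster did. The forecaster reasoned that losing the small ring should give energy back. It reasoned that trading ring bonds for the pi bond of an alkene and the weak central pi bond of a ketene would still leave the reaction uphill. The forecaster judged that breaking two ring bonds would govern the barrier. It thought that simple alkyl cyclobutanones would need forcing thermal conditions. It expected the single propyl group on C5 to lower the barrier slightly.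

A height needs a yardstick. Energies are given in electronic energy at ωB97M-V/def2-TZVP//B3LYP-D3(BJ)/def2-SVP in the gas phase, unless something else is named, and a barrier is counted from the reactant at its lowest located minimum.

For the bare electronic energy, the calculation has a 51.4 kcal/mol barrier in electronic energy above the reactant at its lowest located minimum at ωB97M-V/def2-TZVP//B3LYP-D3(BJ)/def2-SVP in the gas phase. The blind forecast of 58.0 kcal/mol for the barrier in electronic energy above the reactant at its lowest located minimum at ωB97M-V/def2-TZVP//B3LYP-D3(BJ)/def2-SVP in the gas phase lies 6.6 kcal/mol over the calculated value. The separate products are the other end of the step, and here the calculation has a reaction energy of 26.8 kcal/mol in electronic energy between the separate, relaxed molecules of the two sides at ωB97M-V/def2-TZVP//B3LYP-D3(BJ)/def2-SVP in the gas phase. The blind forecast of 22.0 kcal/mol for the reaction energy in electronic energy between the separate, relaxed molecules of the two sides at ωB97M-V/def2-TZVP//B3LYP-D3(BJ)/def2-SVP in the gas phase lies 4.8 kcal/mol under the calculated value.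

Return to the saddle point and change the kind of energy, one correction at a time. Zero-point energy is the first correction, and it brings a 49.3 kcal/mol barrier in electronic energy with zero-point energy above the reactant at its lowest located minimum at ωB97M-V/def2-TZVP//B3LYP-D3(BJ)/def2-SVP in the gas phase. Enthalpy comes next, with a 49.3 kcal/mol barrier in enthalpy above the reactant at its lowest located minimum at ωB97M-V/def2-TZVP//B3LYP-D3(BJ)/def2-SVP in the gas phase. The harmonic free energy gives a 49.5 kcal/mol barrier in free energy (harmonic, 1 atm) above the reactant at its lowest located minimum at ωB97M-V/def2-TZVP//B3LYP-D3(BJ)/def2-SVP in the gas phase.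

The treatment of low modes after Grimme places the entropy of each vibration between that of a harmonic oscillator and that of a free rotor, the softer vibrations closer to the rotor, while zero-point energy and enthalpy stay harmonic. With this treatment the figure is a 49.4 kcal/mol barrier in free energy (low modes after Grimme, 1 atm) above the reactant at its lowest located minimum at ωB97M-V/def2-TZVP//B3LYP-D3(BJ)/def2-SVP in the gas phase. For the other standard state, the harmonic treatment shows a 49.5 kcal/mol barrier in free energy (harmonic, 1 M) above the reactant at its lowest located minimum at ωB97M-V/def2-TZVP//B3LYP-D3(BJ)/def2-SVP in the gas phase, and the low-mode treatment shows a 49.4 kcal/mol barrier in free energy (low modes after Grimme, 1 M) above the reactant at its lowest located minimum at ωB97M-V/def2-TZVP//B3LYP-D3(BJ)/def2-SVP in the gas phase.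

One more thing can vary while the structures stay put, and that is the method used to score them. On the geometries optimised at B3LYP-D3(BJ)/def2-SVP, the saddle point's and those of the minima on both sides, the barrier in electronic energy above the reactant at its lowest located minimum in the gas phase comes to 46.0 kcal/mol at B3LYP-D3(BJ)/def2-SVP, 45.9 kcal/mol at B3LYP-D3(BJ)/6-31G(d), 53.0 kcal/mol at M06-2X/6-31G(d), 48.4 kcal/mol at PBE0-D3(BJ)/def2-TZVP and 51.4 kcal/mol at ωB97M-V/def2-TZVP. Each of these can also be set against the level that produced the geometries. In electronic energy in the gas phase, the change from B3LYP-D3(BJ)/def2-SVP to B3LYP-D3(BJ)/6-31G(d)//B3LYP-D3(BJ)/def2-SVP moves the barrier, counted from the reactant at its lowest located minimum, by 0.2 kcal/mol, which counts as about the same. In electronic energy in the gas phase, the change from B3LYP-D3(BJ)/def2-SVP to PBE0-D3(BJ)/def2-TZVP//B3LYP-D3(BJ)/def2-SVP raises the barrier, counted from the reactant at its lowest located minimum, by 2.3 kcal/mol. In electronic energy in the gas phase, the change from B3LYP-D3(BJ)/def2-SVP to M06-2X/6-31G(d)//B3LYP-D3(BJ)/def2-SVP raises the barrier, counted from the reactant at its lowest located minimum, by 6.9 kcal/mol.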